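The ring of four atoms at the saddle point of `C=C(N)N[C:7](=C)[C:9](=O)[CH3:6]>>O=[C:9]=[CH2:6].C=C(N)N[CH:7]=C` holds C7, C9, C6 and H6. The steps classed with this one are steps that start from one molecule, taken from two public data sets and computed anew; they share one pattern of bonds with it: a carbon-hydrogen bond forms, a carbon-carbon bond breaks, a carbon-hydrogen bond breaks and a carbon-carbon single bond becomes a double bond. The sorting looks at the changing bonds and at which of them share an atom, at nothing beyond in the molecule; the members hold up to 10 non-hydrogen atoms. The reactant `C=C(N)N[C:7](=C)[C:9]([CH3:6])=O` is a methyl ketone. Its carbonyl carbon C9 carries the oxygen and two carbon neighbours: the methyl carbon C6, which bears H6 and two other hydrogens, and the alkene carbon C7. As drawn, neither C7 nor C9 bears a hydrogen. C7 is doubly bonded to a terminal methylene group and singly bonded to a nitrogen. That nitrogen bears one hydrogen and links C7 to another alkene carbon, which holds a terminal methylene group and an amino group. C9-C7 breaks, and the molecule comes apart into two fragments. C6-H6 breaks and C7-H6 forms. C6-C9 rises to a double bond. One product is the ketene `[CH2:6]=[C:9]=O`, in which C9 bears the oxygen and C6 by double bonds and C6 bears two hydrogens. The other product is `C=[CH:7]NC(=C)N`, in which C7 bears the former H6 where the acyl carbon C9 stood. The two barriers are taken from the minimum at the reactant end of the path; one level serves throughout, B3LYP-D3(BJ)/def2-SVP in the gas phase, for geometries and harmonic frequencies too; in this class one molecule passes through the saddle point. A barrier with zero-point energy is the electronic barrier plus the change in the energy that vibrations retain at absolute zero. The electronic barrier of this step, 83.8 kcal/mol, becomes 79.1 kcal/mol with zero-point energy: the correction amounts to -4.7 kcal/mol. In the 270 steps counted for this class the median correction is -3.7 kcal/mol, four in five from -5.7 kcal/mol to -2.9 kcal/mol; this step's correction lies inside that range. For a further step of the class: its electronic barrier less 3.7 kcal/mol, margin 2.0 kcal/mol: enough in at least four of five counted steps. Tried on this step: 83.8 kcal/mol with 3.7 kcal/mol taken off comes to 80.1 kcal/mol; the calculation gives 79.1 kcal/mol: 1.0 kcal/mol off, inside the margin.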